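`C[C:8](C)=[S+:9][O-:3].C[C:2]#[C:6]C=O`

I begin with the ring of five reacting atoms at the saddle point: C8, S9, O3, C6 and C2, taken from `C[C:8](C)=[S+:9][O-:3].C[C:2]#[C:6]C=O>>C[C:8]1(C)[S:9][O:3][C:6](C=O)=[C:2]1C`. I read the drawing atom by atom. On the left, C8 carries two methyl groups and is double-bonded to S9. S9 has a formal plus charge, and O3 has a formal minus charge. In the other molecule, C2 carries a methyl group, C6 carries the aldehyde group, and a triple bond joins C2 and C6. Two bonds form. C8-C2 forms. O3-C6 forms. C8-S9 drops to a single bond. C2-C6 drops to a double bond. The product as drawn is a ring of five atoms, with the two methyl groups still on C8.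

The step drawn here, read from left to right, is a 1,3-dipolar cycloaddition of a sulfine (a thiocarbonyl oxide) to an alkyne.

The saddle point and the minima on both sides were optimised at B3LYP-D3(BJ)/def2-SVP. Every other level is a single point on those structures. The atoms stay where they are, and only the energy is evaluated anew. So I have two questions. How high is the barrier? How far does that number differ from one level to the next?

The level is B3LYP-D3(BJ)/def2-SVP in the gas phase and the energies are given in electronic energy, unless something else is named; a barrier is counted from the separated molecules. For this step, the calculation finds a barrier in electronic energy above the separated molecules at B3LYP-D3(BJ)/def2-SVP in the gas phase that comes to 13.6 kcal/mol. I now go through the other levels, one name after another. The next single point yields a barrier in electronic energy above the separated molecules at B3LYP/def2-SVP//B3LYP-D3(BJ)/def2-SVP in the gas phase that comes to 23.0 kcal/mol. Then comes a barrier in electronic energy above the separated molecules at B3LYP-D3(BJ)/def2-TZVP//B3LYP-D3(BJ)/def2-SVP in the gas phase that comes to 21.3 kcal/mol. I move to the next name and find a barrier in electronic energy above the separated molecules at M06-2X/6-311+G(d,p)//B3LYP-D3(BJ)/def2-SVP in the gas phase that comes to 18.3 kcal/mol. Beside it stands a barrier in electronic energy above the separated molecules at M06-2X/def2-TZVP//B3LYP-D3(BJ)/def2-SVP in the gas phase that comes to 24.3 kcal/mol. The list closes with a barrier in electronic energy above the separated molecules at ωB97X-D/6-311+G(d,p)//B3LYP-D3(BJ)/def2-SVP in the gas phase that comes to 20.7 kcal/mol.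

Now the two ends of the step. What separates the product from the two starting molecules? The step carries a -59.1 kcal/mol reaction energy in electronic energy between the separate, relaxed molecules of the two sides at B3LYP-D3(BJ)/def2-SVP in the gas phase. The next single point yields a -50.4 kcal/mol reaction energy in electronic energy between the separate, relaxed molecules of the two sides at B3LYP/def2-SVP//B3LYP-D3(BJ)/def2-SVP in the gas phase. Then comes a -40.1 kcal/mol reaction energy in electronic energy between the separate, relaxed molecules of the two sides at B3LYP-D3(BJ)/def2-TZVP//B3LYP-D3(BJ)/def2-SVP in the gas phase. I move on and find a -57.5 kcal/mol reaction energy in electronic energy between the separate, relaxed molecules of the two sides at M06-2X/6-311+G(d,p)//B3LYP-D3(BJ)/def2-SVP in the gas phase. Beside it stands a -46.9 kcal/mol reaction energy in electronic energy between the separate, relaxed molecules of the two sides at M06-2X/def2-TZVP//B3LYP-D3(BJ)/def2-SVP in the gas phase. The list closes with a -55.1 kcal/mol reaction energy in electronic energy between the separate, relaxed molecules of the two sides at ωB97X-D/6-311+G(d,p)//B3LYP-D3(BJ)/def2-SVP in the gas phase.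

Back to the barrier. I set each level against the level of the geometry, keeping the same order. To begin, in electronic energy in the gas phase, the change from B3LYP-D3(BJ)/def2-SVP to B3LYP/def2-SVP//B3LYP-D3(BJ)/def2-SVP raises the barrier, counted from the separated molecules, by 9.4 kcal/mol. Next, in electronic energy in the gas phase, the change from B3LYP-D3(BJ)/def2-SVP to B3LYP-D3(BJ)/def2-TZVP//B3LYP-D3(BJ)/def2-SVP raises the barrier, counted from the separated molecules, by 7.7 kcal/mol. Then, in electronic energy in the gas phase, the change from B3LYP-D3(BJ)/def2-SVP to M06-2X/6-311+G(d,p)//B3LYP-D3(BJ)/def2-SVP raises the barrier, counted from the separated molecules, by 4.7 kcal/mol. After that, in electronic energy in the gas phase, the change from B3LYP-D3(BJ)/def2-SVP to M06-2X/def2-TZVP//B3LYP-D3(BJ)/def2-SVP raises the barrier, counted from the separated molecules, by 10.7 kcal/mol. Finally, in electronic energy in the gas phase, the change from B3LYP-D3(BJ)/def2-SVP to ωB97X-D/6-311+G(d,p)//B3LYP-D3(BJ)/def2-SVP raises the barrier, counted from the separated molecules, by 7.1 kcal/mol.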